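How high is the barrier of the step `c12c(cccc1)nc(nc2[NH:4][CH:5][C@H](CC)C)-c1ccccc1.[CH:2](=[CH2:7])C#N>>c1ccc(cc1)-c1nc(c2ccccc2n1)[NH:4][C@H:5]([C@@H](C)CC)[CH2:7][CH:2]C#N`, and how long is the forming C5-C7 bond at its transition state?

The forecaster could see the structures, the bonds that change, the level, the medium and what was asked, but it could see no number of the calculation. What happens here is an attack of a carbon radical on an alkene with an acceptor group. The new bond is C5-C7, and in the product the radical centre stands on C2, next to the cyano group.

It reasoned that a sigma bond replacing a pi bond should make the step clearly exothermic. The forecaster reasoned that the lone pair on N4 would raise the singly occupied orbital at C5 and make the radical nucleophilic. It reasoned that the cyano group would lower the acceptor orbital of the alkene and concentrate its coefficient at C7. Two things were expected to temper this. The forecaster thought the lone pair on N4 would be partly drawn into the electron-poor ring, which would leave the radical less nucleophilic. The branched sec-butyl group on C5 should have to turn away as C5 pyramidalises. So the forecaster expected a low but not negligible electronic barrier. It pictured the partners held by stacking of the alkene on the ring and by contact with the amino hydrogen. It reasoned that these soft modes would stiffen at the transition state and that this should add to the free energy barrier. It concluded that an exothermic addition with a low barrier should have an early transition state, so the forming C5-C7 bond should stay long. It thought polar assistance should keep that bond slightly long.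

Behind the energies and coordinates stands a neural network potential, OrbMol v2. Barriers start from the two partners' complex, as gas-phase free energy (low modes after Grimme, 298 K, 1 atm).

The step has a -17.8 kcal/mol reaction energy, between the minima at either end. The calculation gives a barrier of 7.2 kcal/mol. The blind guess of 9.0 kcal/mol for the barrier turned out 1.8 kcal/mol too high. Only one starting arrangement and conformer of the partners was followed.

Now the lengths. The alkene shows C7-C2 measuring 1.33 Å at the path's start, a C7-C2 distance of 1.36 Å at the transition state and a C7-C2 distance of 1.49 Å at the path's product end. On the nitrogen side the optimised structures have C5-N4 of length 1.37 Å at the path's start, a C5-N4 distance of 1.38 Å at the saddle point and a C5-N4 distance of 1.45 Å in the path's last minimum. For the new bond itself there stand a C5-C7 distance of 1.55 Å at the end of the path and a C5-C7 distance of 2.28 Å in the transition structure. The forecast of 2.33 Å for C5-C7 came out 0.05 Å too long. The potential aims to copy ωB97M-V in def2-TZVPD.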